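The forecaster thought first of the short chain in `F/[CH:7]=[CH:3]/CCC/[CH:2]=[CH:1]/[CH:8]=[CH:9]/Cl>>F[C@@H:7]1[C@H:3]2CCC[C@@H:2]2[CH:1]=[CH:8][C@@H:9]1Cl`. The step drawn here, read from left to right, is an intramolecular Diels-Alder reaction.

I read the drawing before anything else. C7 carries the fluorine. C9 carries the chlorine. C2, C1, C8 and C9 make up a run of double, single and double bonds. C3 and C7 hold the remaining double bond. Three methylene groups link C3 to C2. Two bonds form: C2-C3 and C9-C7. C1-C8 rises to a double bond. C2-C1 drops to a single bond. C8-C9 drops to a single bond. C3-C7 drops to a single bond as well. The product has a five-membered ring fused to a six-membered ring. The ring fusion on this path is trans. That much I can commit to from the structures alone.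

Now I walk through the forecaster's reasoning, one point at a time. The forecaster reasoned that the trans path would force a stretched, uncomfortable arrangement on the three tether carbons. That should push the barrier slightly above what an untethered pair of partners would need. The forecaster judged that neither halogen was a strong enough donor or acceptor to polarize the reaction. It concluded that the barrier would stay that of an unactivated reaction.

On to the lengths. The forecaster reasoned that the short chain would hold C2-C3 close, so that bond should be the more advanced. The forecaster expected C9-C7 to lag and to stay the longer one, with both halogens on it and more room to move. It expected the difference between the two to stay slight.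

Last, the position of the saddle point. The forecaster pictured both forming bonds still stretched and the double bonds only partly shifted. It concluded that the transition state would sit at the centre of the path.

I turn to the calculation, and I fix the ground rules for the energies. What follows is electronic energy at ωB97M-V/def2-TZVP on geometries from B3LYP-D3(BJ)/def2-SVP in the gas phase, with each barrier counted from the reactant at its lowest located minimum, wherever nothing else is named.

How high is the climb? On the geometries optimised at B3LYP-D3(BJ)/def2-SVP, the saddle point's and those of the minima on both sides, the barrier in electronic energy above the reactant at its lowest located minimum in the gas phase comes to 26.6 kcal/mol at B3LYP-D3(BJ)/def2-SVP, 26.5 kcal/mol at B3LYP-D3(BJ)/6-31G(d), 26.5 kcal/mol at PBE0-D3(BJ)/def2-TZVP, 31.9 kcal/mol at ωB97X-D/6-311+G(d,p) and 30.8 kcal/mol at ωB97M-V/def2-TZVP. The blind forecast of 27.0 kcal/mol for the barrier in electronic energy above the reactant at its lowest located minimum at ωB97M-V/def2-TZVP//B3LYP-D3(BJ)/def2-SVP in the gas phase proved 3.8 kcal/mol too low.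

Where does the step end? The path closes with a reaction energy of -36.8 kcal/mol in electronic energy between the reactant and the product, each at its lowest located minimum at ωB97M-V/def2-TZVP//B3LYP-D3(BJ)/def2-SVP in the gas phase.

I check the medium next. At B3LYP-D3(BJ)/def2-SVP, in electronic energy, the SMD (solvation model based on density) continuum model of acetonitrile in place of the gas phase moves the barrier, counted from the reactant at its lowest located minimum, by 1.0 kcal/mol: the two values count as about the same.

Now the saddle point itself. The optimised structure has a single imaginary frequency of 526i cm-1. The path has a single stage.

I take the new bond on the tether side. The saddle point has C2-C3 measuring 2.19 Å at the transition state. The forecast of 2.18 Å for C2-C3 proved 0.01 Å too short, which counts as a hit.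

Now the new bond between the two halogen-bearing carbons. The same structure shows C9-C7 measuring 2.27 Å. The forecast of 2.32 Å for C9-C7 proved 0.05 Å too long, which counts as a hit.

The finished rings have C2-C3 measuring 1.54 Å at the product end of the path, with C9-C7 measuring 1.55 Å.

What does the motion across the saddle look like? C2-C3 makes up 42% of the stretching of the two forming bonds in the imaginary mode, and C9-C7 makes up 58% of the stretching of the two forming bonds in the imaginary mode.

One more convention, and then I can ask how far each bond has come. The charges are IAO charges and the bond orders are of Wiberg's kind, in the IAO basis, at B3LYP-D3(BJ)/def2-SVP.

The two new bonds show C2-C3 with a bond order of 0.36 at the transition state and C9-C7 with a bond order of 0.33. The old framework has C1-C8 with a bond order of 1.38 and C2-C1 with a bond order of 1.47. Beside those stand C8-C9 with a bond order of 1.47 and C3-C7 with a bond order of 1.48.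

Now the progress of each new bond. C2-C3 stands at 36% of its change in bond order, and C9-C7 stands at 35% of its change in bond order. Along the path C2-C3 and C9-C7 change together. I note a synchronicity of 0.97 at the transition state. The two forming bonds have made 36% of their change in bond order on average at the transition state.

As to the place of the saddle point on the path, the blind forecast that the transition state would be central does not hold: the transition state is early.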